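The bonds to be made and broken can be read from the drawn reaction: `[CH:8]#[N+:4][S-:1].CC(C)N(C)[C:2]#[N:9]>>CC(C)N(C)[c:2]1[s:1][n:4][cH:8][n:9]1`.

As drawn, from left to right, this step is a 1,3-dipolar cycloaddition of a nitrile sulfide to a nitrile.

What are the two molecules? One is the nitrile sulfide `[CH:8]#[N+:4][S-:1]`, a chain of three heavy atoms. C8 stands at one end and carries a single hydrogen. N4 stands in the middle, joined to C8 by a triple bond and to S1 by a single bond. As drawn, N4 bears a formal positive charge and S1 a formal negative charge.

The other molecule is the nitrile `CC(C)N(C)[C:2]#[N:9]`. Its C2 is joined to N9 by a triple bond. On its other side, C2 is bonded to an amine nitrogen, which carries one methyl group and one isopropyl group. N9 is the terminal atom and has no substituent.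

Which bonds form? There are two, and each joins an end of the chain to an atom of the nitrile. C8-N9 forms between the hydrogen-bearing carbon and the nitrile nitrogen. S1-C2 forms between the sulfur and the nitrile carbon. The amine nitrogen and N4 gain no new partner.

Which bonds are lost? As drawn, none is cut. C8-N4 and N9-C2 are the two triple bonds of the reactants, and the same atoms remain linked in the product, each pair now within a ring.

What is new in the product, `CC(C)N(C)[c:2]1[n:9][cH:8][n:4][s:1]1`? It has a five-membered ring of S1, N4, C8, N9 and C2, and the formal charges are gone. C2 now bears S1, N9 and the amine nitrogen, while C8 bears N4, N9 and its hydrogen.

B3LYP-D3(BJ)/def2-SVP for energies, geometries and harmonic frequencies alike, ideal gases at 298.15 K and 1 atm each; in this class two molecules meet at the saddle point, and barriers count from the separated molecules. Added here are the changes in zero-point energy and thermal enthalpy and the entropy term, which is minus the temperature times the change in entropy. 2.0 kcal/mol in electronic energy, 14.3 kcal/mol in free energy: a correction of +12.3 kcal/mol. Two molecules become one unit at the saddle point, so free motion turns into vibration: the entropy term alone comes to +11.5 kcal/mol. 30 reactions of the class are counted: their median correction is +12.6 kcal/mol, and four of five run from +11.7 kcal/mol to +13.9 kcal/mol; here it lies inside that range. Adding 12.6 kcal/mol to the electronic barrier of each of these reactions gave the one in free energy to within 1.3 kcal/mol in at least four cases in five: the margin to keep. Here: 14.6 kcal/mol by the sum, 14.3 kcal/mol by the calculation: 0.3 kcal/mol apart, inside the margin.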